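At the reactant end of the path stand two separate molecules, `O=[C:4]=[CH2:5]` and `CO[C:8](OC)=[CH2:9]`. In one of them the carbon C4 carries an oxygen by a double bond and the methylene carbon C5 by another. In the other the carbon C8 bears two methoxy groups and is doubly bonded to the methylene carbon C9. The product, `CO[C:8]1(OC)[CH2:5][C:4](=O)[CH2:9]1`, is a ring of four carbon atoms in which the carbonyl carbon and the carbon with the two methoxy groups lie across from each other, each joined to both methylene carbons. Reading the two sides against each other gives the list of changes. C5-C8 forms and C4-C9 forms. C5-C4 drops to a single bond, and C9-C8 drops to a single bond. The oxygen on C4 stays doubly bonded, and both methoxy groups stay on C8.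

Three questions are open. Do the two new bonds close at one pace, or one after the other? Where on the path does the transition state lie? How high is the barrier?

Two conventions are needed to follow the path. For the bonds, by bond order is meant the Wiberg bond order in the IAO basis. For the energies, energies are given in electronic energy at B3LYP-D3(BJ)/def2-SVP in the gas phase, unless something else is named, and a barrier is counted from the complex of the two partners.

The thing to look at on the way toward the top is the pair of distances between the two molecules, one at the carbonyl carbon and one at the carbon with the methoxy groups. In the calculation, at 26% of the stretch of the path in which the bonds change the electronic energy at B3LYP-D3(BJ)/def2-SVP in the gas phase is 14.5 kcal/mol above the complex of the two partners, with C5-C8 at 2.90 Å (bond order 0.04), C4-C9 at 1.96 Å (0.42).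

The top of the profile comes next. On its location, the transition state lies at 53% of the stretch of the path in which the bonds change. The optimised saddle point corresponds to a 16.7 kcal/mol barrier in electronic energy above the complex of the two partners at B3LYP-D3(BJ)/def2-SVP in the gas phase. A single-point energy on the same geometry yields a 19.5 kcal/mol barrier in electronic energy above the complex of the two partners at ωB97M-V/def2-TZVP//B3LYP-D3(BJ)/def2-SVP in the gas phase.

Beyond the saddle point the matter of interest is the closing of the ring, and the same two distances are read again at the product end. There at 99% of the stretch of the path in which the bonds change the electronic energy at B3LYP-D3(BJ)/def2-SVP in the gas phase is 4.7 kcal/mol below the complex of the two partners, with C5-C8 at 1.73 Å (bond order 0.85), C4-C9 at 1.53 Å (0.94).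

What remains is the question of sequence for the two new bonds, which the computed bond orders settle over the whole stretch: along the path C5-C8 lags behind C4-C9.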